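`C[N:6]([CH2:1][CH:3]=[CH2:8])[C:7](c1ccccc1F)=[CH2:5]`

Start with what hangs on the reacting atoms. N6 carries a methyl group and two carbon arms. One arm is an allyl group, running from C1 through C3 to the methylene end C8. The other arm is C7, which bears an ortho-fluorophenyl ring and a methylene end, C5.

The drawn reaction is `C[N:6]([CH2:1][CH:3]=[CH2:8])[C:7](c1ccccc1F)=[CH2:5]>>C/[N:6]=[C:7](/c1ccccc1F)[CH2:5][CH2:8][CH:3]=[CH2:1]`.

As drawn, from left to right, this step is a Claisen-type [3,3]-sigmatropic rearrangement of an allyl vinyl or allyl aryl ether, sulfide or amine.

C5-C8 forms and N6-C1 breaks. C7-N6 rises to a double bond and C1-C3 rises to a double bond, while C5-C7 drops to a single bond and C3-C8 drops to a single bond. In the calculation the reacting atoms form a ring of six atoms at the saddle point, lying roughly as in the boat form of cyclohexane.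

From the structures one would expect the step to run downhill. The forecaster reasoned that the new carbon-nitrogen double bond would be stronger than the lost carbon-carbon double bond. It reasoned that the new C5-C8 bond would be stronger than the lost N6-C1 bond. The forecaster expected the fluorophenyl ring to stay conjugated with the new imine. For the climb, the forecaster reasoned that the nitrogen would have to give up its lone-pair delocalization. It thought that the allyl part would have to bend into the cyclic array. It judged that a boat would cost more than a chair. The forecaster argued that attack of C5 on C8 would keep the barrier below that of an all-carbon case.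

Now the energies: unless something else is named, an energy here is an electronic energy at ωB97M-V/def2-TZVP on geometries from B3LYP-D3(BJ)/def2-SVP in the gas phase and a barrier is counted from the reactant at its lowest located minimum.

The calculation finds a barrier of 45.6 kcal/mol at ωB97M-V/def2-TZVP//B3LYP-D3(BJ)/def2-SVP in the gas phase, in electronic energy, above the reactant at its lowest located minimum.

The blind forecast of 31.0 kcal/mol for the barrier in electronic energy above the reactant at its lowest located minimum at ωB97M-V/def2-TZVP//B3LYP-D3(BJ)/def2-SVP in the gas phase was 14.6 kcal/mol too low.

Next come other levels on the same geometries. The barrier in electronic energy above the reactant at its lowest located minimum in the gas phase, always with the saddle point and the minima on both sides as optimised at B3LYP-D3(BJ)/def2-SVP, comes to 39.3 kcal/mol at B3LYP-D3(BJ)/def2-SVP, 40.6 kcal/mol at B3LYP/6-31G(d), 41.5 kcal/mol at PBE0-D3(BJ)/def2-TZVP and 45.6 kcal/mol at ωB97M-V/def2-TZVP. Going from B3LYP-D3(BJ)/def2-SVP to B3LYP/6-31G(d)//B3LYP-D3(BJ)/def2-SVP, in electronic energy in the gas phase, raises the barrier, counted from the reactant at its lowest located minimum, by 1.3 kcal/mol. Likewise, going from B3LYP-D3(BJ)/def2-SVP to PBE0-D3(BJ)/def2-TZVP//B3LYP-D3(BJ)/def2-SVP, in electronic energy in the gas phase, raises the barrier, counted from the reactant at its lowest located minimum, by 2.2 kcal/mol.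

That leaves where the step leads. The path ends on a reaction energy of -5.4 kcal/mol at ωB97M-V/def2-TZVP//B3LYP-D3(BJ)/def2-SVP in the gas phase, in electronic energy, between the minima at the two ends of the path. The calculation also reports a reaction energy of -5.8 kcal/mol at B3LYP-D3(BJ)/def2-SVP in the gas phase, in electronic energy, between the minima at the two ends of the path. It likewise yields a reaction energy of -6.5 kcal/mol at ωB97M-V/def2-TZVP//B3LYP-D3(BJ)/def2-SVP in the gas phase, in electronic energy, between the reactant and the product, each at its lowest located minimum.

The blind forecast of -20.0 kcal/mol for the reaction energy in electronic energy between the reactant and the product, each at its lowest located minimum at ωB97M-V/def2-TZVP//B3LYP-D3(BJ)/def2-SVP in the gas phase was 13.5 kcal/mol too low.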